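Notes to self on this pair. Read the drawn structures first. In `C[c:5]1o[c:7](C)[cH:4][cH:8]1` the two ring carbons bonded to the ring oxygen, C5 and C7, each carry a methyl group, and the two carbons between them, C8 and C4, each carry a hydrogen. C5 is bonded to C8, C8 to C4, and C4 to C7. In `CCC[CH:3]=[O:2]` the carbonyl carbon C3 carries a hydrogen and a propyl chain, and O2 is the carbonyl oxygen. Every carbon that takes a new bond has an alkyl group on it: a methyl group on C5 and on C7, the propyl chain on C3. The ring serves as the diene, with C5 and C7 as its ends, and the carbonyl group serves as the dienophile.

Drawn as one step: `C[c:5]1o[c:7](C)[cH:4][cH:8]1.CCC[CH:3]=[O:2]>>CCC[C@H:3]1[C@@:5]2(C)O[C@:7](C)([CH:4]=[CH:8]2)[O:2]1`. Two bonds form, C5-C3 and C7-O2. C4-C8 rises to a double bond, while C5-C8 and C4-C7 each drop to a single bond, and C3-O2 drops to a single bond. Read off the product, the ring oxygen now bridges C5 and C7, C4 and C8 form a second bridge, and C3 and O2 form a third. C7 ends up bonded to two oxygens, and C3 ends up with four different neighbours: hydrogen, the propyl chain, O2 and C5.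

Both paths make and change the same bonds. They go by two names: exo, which ends in `CCC[C@@H:3]1[O:2][C@@:7]2(C)[CH:4]=[CH:8][C@:5]1(C)O2`, and endo, which ends in `CCC[C@@H:3]1[O:2][C@:7]2(C)[CH:4]=[CH:8][C@@:5]1(C)O2`. The two drawn products have the same connections and differ in the stereo marks at C5 and C7.

The forecaster reasoned that the propyl chain on C3 was the one group that told the two paths apart. The forecaster argued that a plain alkyl chain would gain nothing from lying over the diene. It reasoned that repulsion would be all that remained on the endo path, where the chain should press against the ring carbons and the methyl group on C5. It thought that the chain would escape most of that contact on the exo path. The forecaster reasoned that rotation of the flexible chain would keep the gap between the barriers in check. The forecaster expected that the exo path would have the lower barrier.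

The setting, unless another is named: electronic energy, ωB97M-V/def2-TZVP//B3LYP-D3(BJ)/def2-SVP, the gas phase, with a barrier measured from the separated molecules. On the order of the two barriers, the blind forecast that the exo path would have the lower barrier does not hold: the barrier in electronic energy above the separated molecules at ωB97M-V/def2-TZVP//B3LYP-D3(BJ)/def2-SVP in the gas phase on the endo path, 22.4 kcal/mol, is lower than that on the exo path, 23.5 kcal/mol. The blind forecast of 1.5 kcal/mol for the gap by which the exo path would lie below the other, both barriers taken in electronic energy above the separated molecules at ωB97M-V/def2-TZVP//B3LYP-D3(BJ)/def2-SVP in the gas phase, came out 2.6 kcal/mol too large.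

Now the transition states. At each one the reacting atoms form a ring of six atoms: C5, C3, O2, C7, C4 and C8. What do the two new bonds look like at each saddle point? The exo saddle point has 1.91 Å for C5-C3 and 2.01 Å for C7-O2 at the exo transition state. The endo saddle point has 1.88 Å for C5-C3 and 2.02 Å for C7-O2 at the endo transition state. Bond orders are Wiberg bond orders in the IAO basis, at B3LYP-D3(BJ)/def2-SVP. Progress on the exo path: at the exo transition state, C5-C3 is further along than C7-O2. Turning to the second path, at the endo transition state, C5-C3 is further along than C7-O2. The transition state is central in both paths.

The endo path is favoured over the exo path, of the paths computed. Put as a gap, the barrier in electronic energy above the separated molecules at ωB97M-V/def2-TZVP//B3LYP-D3(BJ)/def2-SVP in the gas phase of the exo path lies 1.1 kcal/mol above that of the endo path.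

What sets the two saddle points apart? The two paths are about the same in the C7-O2 distance, the share of its change in bond order that C5-C3 has made and the share of its change in bond order that C7-O2 has made, all at the transition state. The one to look at again is C5-C3: the exo path has a C5-C3 distance of 1.91 Å at the exo transition state, and the endo path has a C5-C3 distance of 1.88 Å at the endo transition state. On the product side, the reaction energy in electronic energy between the separate, relaxed molecules of the two sides at ωB97M-V/def2-TZVP//B3LYP-D3(BJ)/def2-SVP in the gas phase on the endo path, -0.7 kcal/mol, and that on the exo path, -0.8 kcal/mol, are about the same. Last, the same two saddle points at the geometry's own level: the barrier in electronic energy above the separated molecules at B3LYP-D3(BJ)/def2-SVP in the gas phase on the endo path, 21.6 kcal/mol, and that on the exo path, 22.6 kcal/mol, are about the same.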